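`[CH:9]#[CH:7].c1cncc([S:2][OH:3])c1>>c1cncc([S@:2]([CH:7]=[CH2:9])=[O:3])c1`

`[CH:9]#[CH:7].C1CC([S:2][OH:3])C1>>C1CC([S@:2]([CH:7]=[CH2:9])=[O:3])C1`

Taken from left to right as drawn, each of the two reactions is a syn addition of a sulfenic acid to an alkyne over five centres, giving the vinyl sulfoxide.

Same in both: the left-hand side holds two molecules, the alkyne with its carbons C7 and C9, and a sulfenic acid whose sulfur S2 carries oxygen O3, which in turn carries hydrogen H3. The right-hand side holds one molecule, a vinyl sulfoxide. Two bonds are new there: C7-S2 and C9-H3. One bond is gone: O3-H3. C9-C7 is drawn triple on the left-hand side and double on the right-hand side, and the sulfur-oxygen link is drawn single on the left-hand side and double on the right-hand side. S2 is drawn as a stereocentre in each product.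

The one change from member to member is the group on sulfur. The 3-pyridyl member has a six-membered aromatic ring with one nitrogen; the cyclobutyl member has a saturated ring of four carbons. In both members, on both sides, a ring carbon of that group is bonded directly to S2, an atom whose bonds change. That same ring carbon stands next to C7 and O3 across S2 on the right-hand side. The ring nitrogen of the 3-pyridyl member stands three bonds from S2.

Either member's reaction energy is a difference between the separate, relaxed molecules of the two sides: right-hand side less left-hand side; the four numbers rest on the structures optimised at B3LYP-D3(BJ)/def2-SVP, on which the harmonic frequencies are computed at the same level; only the kind of energy changes; level and medium stay B3LYP-D3(BJ)/def2-SVP and the gas phase; lower means further towards the negative; at 1.0 kcal/mol or less apart, two reaction energies are too close to call; each free energy is that of ideal gases at 1 atm and 298.15 K; two molecules end as one in both reactions: translation and rotation are given up for vibration, a loss of entropy that the free energy counts and the electronic energy does not. In electronic energy, -25.9 kcal/mol is computed as the reaction energy of the 3-pyridyl member, -29.4 kcal/mol as that of the cyclobutyl member, so that the cyclobutyl member lies 3.5 kcal/mol lower. For the reaction energy in free energy the calculation returns -12.8 kcal/mol for the 3-pyridyl member and -16.2 kcal/mol for the cyclobutyl member, so that the cyclobutyl member lies 3.4 kcal/mol lower. The difference, the cyclobutyl member's reaction energy less the 3-pyridyl member's, is itself a reaction energy: that of a formal exchange, the cyclobutyl member's reaction run forwards and the 3-pyridyl member's run backwards. The 3-pyridyl member's reaction energy shifts by +13.1 kcal/mol between electronic energy and free energy; the cyclobutyl member's shifts by +13.2 kcal/mol; the difference between the two changes by 0.1 kcal/mol, from -3.5 kcal/mol to -3.4 kcal/mol. For this class the count runs over 279 pairs, which draw on 200 reactions: this change of the kind of energy shifts a reaction energy by 14.5 kcal/mol and the difference within a pair by 0.4 kcal/mol, median sizes; in eight pairs out of ten the difference changes by at most 0.7 kcal/mol; a lower member is named in electronic energy in 191 pairs; in free energy that member stays lower in 178, gives way in none, and the call is too close in 13; this pair was itself counted for the class. If a further pair from the class is to be judged, take the difference in free energy to be its value in electronic energy: within 0.7 kcal/mol of that value eight times out of ten; of the 191 ranked pairs the ranking survives in 178; single reaction energies are shifted at least twice as much, 14.5 kcal/mol against 0.4 kcal/mol in the median; what is measured is the change of the kind of energy, not the error of the harmonic treatment. This pair's own difference changes by 0.1 kcal/mol between the two settings, within the rule's 0.7 kcal/mol; the ranking is the same both times: the cyclobutyl member lies lower in electronic energy and in free energy.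

How often such an estimate holds was counted on some computed cases of the class; for further cases it may hold less often.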